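`Fc1c(F)c(F)c([C:1]#[N+:2][S-:7])c(F)c1F.C[C:5]#[C:9]C(F)(F)F>>C[c:5]1[s:7][n:2][c:1](-c2c(F)c(F)c(F)c(F)c2F)[c:9]1C(F)(F)F`

`Fc1c(F)c(F)c([C:1]#[N+:2][S-:7])c(F)c1F.C[C:5]#[C:9]Br>>C[c:5]1[s:7][n:2][c:1](-c2c(F)c(F)c(F)c(F)c2F)[c:9]1Br`

The two reactions shown share their class: either one, taken from left to right as drawn, is a 1,3-dipolar cycloaddition of a nitrile sulfide to an alkyne.

The trifluoromethyl member and the bromo member start from one and the same nitrile sulfide, `Fc1c(F)c(F)c([C:1]#[N+:2][S-:7])c(F)c1F`. It is a chain of C1, N2 and S7, with a triple bond between C1 and N2, a formal plus charge on N2 and a formal minus charge on S7. C1 carries a benzene ring with five fluorine atoms. The second molecule on the left-hand side is an alkyne in both reactions, with a triple bond between C5 and C9 and a methyl group on C5: `CC#CC(F)(F)F` in the trifluoromethyl member, `CC#CBr` in the bromo member.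

The right-hand side is one molecule, `C[c:5]1[s:7][n:2][c:1](-c2c(F)c(F)c(F)c(F)c2F)[c:9]1C(F)(F)F` for the trifluoromethyl member and `C[c:5]1[s:7][n:2][c:1](-c2c(F)c(F)c(F)c(F)c2F)[c:9]1Br` for the bromo member. Its new feature is a five-membered ring of S7, N2, C1, C9 and C5, and the formal charges are gone. Two bonds form in both reactions: C1-C9 and S7-C5. No pair of bonded atoms comes apart: C1-N2 and C9-C5, triple on the left, are ring bonds on the right.

The one changed group sits on C9: a trifluoromethyl group in the trifluoromethyl member, a bromine atom in the bromo member. C9 is itself an atom whose bonds change. On the left the group stands on an end of the alkyne triple bond, and on the right it stands on the ring atom joined to C1 and C5.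

Reactants and products keep their gas-phase structures, and the solvent model is applied to these in a single-point calculation; one definition serves both members: right-hand side less left-hand side, taken between the separate, relaxed molecules of the two sides; the four reaction energies are electronic energies, computed at B3LYP-D3(BJ)/def2-SVP; two reaction energies within 1.0 kcal/mol of each other are too close to call; otherwise the more negative one is named as the lower.

In the gas phase, -81.6 kcal/mol is computed as the reaction energy of the trifluoromethyl member, -83.5 kcal/mol as that of the bromo member, so that the bromo member lies 1.9 kcal/mol lower.

In a conductor-like polarizable continuum model of toluene the reaction energy of the trifluoromethyl member is -80.6 kcal/mol and that of the bromo member -82.7 kcal/mol: a difference of 2.1 kcal/mol, and the bromo member lies lower.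

The bromo member's reaction energy less the trifluoromethyl member's equals the energy of an exchange on paper, in which the bromo member's reaction runs forwards and the trifluoromethyl member's backwards.

From the gas phase to the conductor-like model of toluene, +1.0 kcal/mol is the shift of the trifluoromethyl member's reaction energy and +0.8 kcal/mol that of the bromo member's; with its sign, the difference is -1.9 kcal/mol before and -2.1 kcal/mol after the change, 0.2 kcal/mol apart.

In this class, where 363 pairs of 281 reactions are counted, signs aside, the median is 1.8 kcal/mol for a reaction energy's shift and 0.2 kcal/mol for a difference's change, and 0.6 kcal/mol bounds the change in eight pairs out of ten; 186 pairs can be ranked in the gas phase, and in the conductor-like model of toluene the ranking is unchanged in 176, reversed in none and lost, as too close, in 10; this pair is part of that count.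

If the pair is a new one of this class, no correction is applied: the difference in the gas phase is taken over in the conductor-like model of toluene, and eight times out of ten that misses by 0.6 kcal/mol or less; in 176 of the 186 ranked pairs the lower member stays the same; one reaction energy alone shifts by 1.8 kcal/mol in the median, at least double the 0.2 kcal/mol of a difference; agreement between the two settings is counted; the accuracy of the continuum model is a separate matter.

This pair: a change of 0.2 kcal/mol in the difference, within the 0.6 kcal/mol that covers eight pairs in ten; and the bromo member keeps the lower reaction energy from the gas phase to the conductor-like model of toluene.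

How often such an estimate holds was counted on some computed cases of the class; for further cases it may hold less often.

B3LYP-D3(BJ)/def2-SVP puts the gas-phase reaction energies too high: on the same geometries ωB97M-V/def2-TZVP gives -91.0 kcal/mol for the trifluoromethyl member and -93.4 kcal/mol for the bromo member.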